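`C[Se@@:1](=[O:5])[C:3](C)(CC1CC1)[CH3:8]`

H8-O5 has to form, and H8-C8 and C3-Se1 have to break, in `C[Se@@:1](=[O:5])[C:3](C)(CC1CC1)[CH3:8]>>C[Se:1][OH:5].C[C:3](CC1CC1)=[CH2:8]`. C8-C3 rises to a double bond in the alkene `[CH2:8]=[C:3](C)CC1CC1`, Se1-O5 drops to a single bond, and H8 ends up on oxygen in `C[Se]O`. The three-membered ring in the side chain takes no part in the drawn change. The step drawn here, read from left to right, is a selenoxide syn elimination.

I make molecules, and what I want from a calculation here is a height for this step. The saddle point and the minima on both sides were optimised at B3LYP-D3(BJ)/def2-SVP, and every other level here is a single point on those structures. How high is the barrier? How far does that number differ from level to level? And what does the balance between the reactant and the separate products come to? What follows is electronic energy at B3LYP-D3(BJ)/def2-SVP in the gas phase, with each barrier counted from the reactant at its lowest located minimum, wherever nothing else is named.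

Start with the basis set, leaving everything else as it stands. In electronic energy in the gas phase, the change from B3LYP-D3(BJ)/def2-SVP to B3LYP-D3(BJ)/def2-TZVP//B3LYP-D3(BJ)/def2-SVP raises the barrier, counted from the reactant at its lowest located minimum, by 1.7 kcal/mol. A second swap of basis set comes next. In electronic energy in the gas phase, the change from B3LYP-D3(BJ)/def2-SVP to B3LYP-D3(BJ)/6-31G(d)//B3LYP-D3(BJ)/def2-SVP raises the barrier, counted from the reactant at its lowest located minimum, by 2.0 kcal/mol. Now the dispersion correction comes off, first on the original basis set. In electronic energy in the gas phase, the change from B3LYP-D3(BJ)/def2-SVP to B3LYP/def2-SVP//B3LYP-D3(BJ)/def2-SVP lowers the barrier, counted from the reactant at its lowest located minimum, by 1.9 kcal/mol. The next level also carries the other basis set. In electronic energy in the gas phase, the change from B3LYP-D3(BJ)/def2-SVP to B3LYP/6-31G(d)//B3LYP-D3(BJ)/def2-SVP moves the barrier, counted from the reactant at its lowest located minimum, by 0.1 kcal/mol: the two values count as about the same (this shift includes the effect of dropping the dispersion correction). The last change swaps the functional on the original basis set. In electronic energy in the gas phase, the change from B3LYP-D3(BJ)/def2-SVP to ωB97X-D/def2-SVP//B3LYP-D3(BJ)/def2-SVP raises the barrier, counted from the reactant at its lowest located minimum, by 5.2 kcal/mol.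

That leaves the barriers themselves, in the same order, with the level of the optimisation at the head. For that level, the step faces a barrier that comes to 18.9 kcal/mol above the reactant at its lowest located minimum, in electronic energy at B3LYP-D3(BJ)/def2-SVP in the gas phase. The first swap of basis set leaves it with a barrier that comes to 20.6 kcal/mol above the reactant at its lowest located minimum, in electronic energy at B3LYP-D3(BJ)/def2-TZVP//B3LYP-D3(BJ)/def2-SVP in the gas phase. The second swap has a barrier that comes to 20.9 kcal/mol above the reactant at its lowest located minimum, in electronic energy at B3LYP-D3(BJ)/6-31G(d)//B3LYP-D3(BJ)/def2-SVP in the gas phase. With the dispersion correction off, the step faces a barrier that comes to 17.0 kcal/mol above the reactant at its lowest located minimum, in electronic energy at B3LYP/def2-SVP//B3LYP-D3(BJ)/def2-SVP in the gas phase. With that correction off and the other basis set, the calculation has a barrier that comes to 19.0 kcal/mol above the reactant at its lowest located minimum, in electronic energy at B3LYP/6-31G(d)//B3LYP-D3(BJ)/def2-SVP in the gas phase. The swap of functional brings a barrier that comes to 24.1 kcal/mol above the reactant at its lowest located minimum, in electronic energy at ωB97X-D/def2-SVP//B3LYP-D3(BJ)/def2-SVP in the gas phase.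

Now the reaction energies, for `C[Se@@](=O)C(C)(C)CC1CC1` going to its two separate products, in the same order again. The level of the optimisation gives a reaction energy that comes to 4.6 kcal/mol between the separate, relaxed molecules of the two sides, in electronic energy at B3LYP-D3(BJ)/def2-SVP in the gas phase. The first swap of basis set brings a reaction energy that comes to 3.6 kcal/mol between the separate, relaxed molecules of the two sides, in electronic energy at B3LYP-D3(BJ)/def2-TZVP//B3LYP-D3(BJ)/def2-SVP in the gas phase. The second swap has a reaction energy that comes to 7.3 kcal/mol between the separate, relaxed molecules of the two sides, in electronic energy at B3LYP-D3(BJ)/6-31G(d)//B3LYP-D3(BJ)/def2-SVP in the gas phase. With the dispersion correction off, the step shows a reaction energy that comes to -5.5 kcal/mol between the separate, relaxed molecules of the two sides, in electronic energy at B3LYP/def2-SVP//B3LYP-D3(BJ)/def2-SVP in the gas phase. With that correction off and the other basis set, the balance stands at a reaction energy that comes to -2.8 kcal/mol between the separate, relaxed molecules of the two sides, in electronic energy at B3LYP/6-31G(d)//B3LYP-D3(BJ)/def2-SVP in the gas phase. The swap of functional closes the series with a reaction energy that comes to 3.7 kcal/mol between the separate, relaxed molecules of the two sides, in electronic energy at ωB97X-D/def2-SVP//B3LYP-D3(BJ)/def2-SVP in the gas phase.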